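The question is how high the barrier of the step below stands and what its transition state looks like. The structures as drawn are `c1c(cccc1)C1N[C@]2(O[C@@H]([C@H]([C@@H]([C@H]2O)[OH:2])O)CO)C(=O)N=1.c1c[n+:4]([C:6](C)=O)ccc1N(C)C.[O-:3]C(C(C)C)=O>>[O:2]([C@@H]1[C@H]([C@]2(O[C@H](CO)[C@H]1O)NC(=NC2=O)c1ccccc1)O)[C:6](C)=O.C(C)(C)C(=O)[OH:3].CN(C)c1cc[n:4]cc1`. The drawing shows an acyl transfer from an acyl pyridinium ion to an alcohol, with a carboxylate taking the proton.

The substrate `OC[C@H]1O[C@]2([C@@H]([C@H]([C@@H]1O)[OH:2])O)C(N=C(c1ccccc1)N2)=O` has a five-membered ring and a six-membered ring that share one spiro carbon. The five-membered ring holds two nitrogens, a carbonyl group and a phenyl-bearing carbon. The six-membered ring holds one oxygen and carries a hydroxymethyl group and three hydroxyl groups. O2 is the oxygen of the middle hydroxyl group, and H2 is its hydrogen. The acetyl dimethylaminopyridinium `c1c[n+:4](ccc1N(C)C)[C:6](C)=O` bears its positive charge on N4, which is bonded to the acetyl carbon C6. The isobutyrate `CC(C([O-:3])=O)C` bears its negative charge on O3. Between the two sides O2-C6 and H2-O3 form, while C6-N4 and O2-H2 break.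

The forecaster was given the drawings, the changing bonds, the method and what was asked, but no number. The forecaster judged C6 to be a very strong electrophile, tempered by the dimethylamino group. The forecaster expected the bare isobutyrate to be a very strong base in the gas phase. The forecaster thought the neighbouring oxygen-bearing carbons would make the hydroxyl group on O2 slightly more acidic. The forecaster pictured a tight ion pair, with the isobutyrate close to the positive pyridinium ring. The forecaster concluded that these points should give a barrier below that of neutral acylations. The forecaster reasoned that alkoxide character at O2 would have to come from the proton transfer. The forecaster expected H2 to sit mostly on O3 at the transition state because the carboxylate would bind a proton so strongly in the gas phase. H2-O3 should then be nearly formed, and O2-H2 should be clearly stretched beyond a normal hydroxyl length.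

The source of both energies and geometries is OrbMol v2, a neural network potential. The potential stands in for ωB97M-V/def2-TZVPD. A small network taught on like steps at the potential's target DFT level corrected the electronic energies. The zero is the minimum on the reactant side, in gas-phase electronic energy; in that minimum the molecules lie together as a single complex. The calculation returns a barrier of 11.5 kcal/mol, and the blind forecast of 10.0 kcal/mol for the barrier was 1.5 kcal/mol too low. For the step as a whole the computed value is a reaction energy that comes to -7.8 kcal/mol from one end of the path to the other, with the products together as one complex. The start is one located arrangement of the partners, in one conformer, which need not be the lowest.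

What of the geometry? GFN2-xTB provided the Wiberg bond orders. On the acetyl carbon the optimised structures show C6-N4 of length 1.46 Å at the path's start and C6-N4 measuring 1.53 Å at the saddle. The bond from that carbon to O2 appears as O2-C6 measuring 2.04 Å in the transition structure and O2-C6 measuring 1.38 Å at the product end. The acetyl carbon carries O2-C6 with a bond order of 0.30 at the saddle point beside C6-N4 with a bond order of 0.82. H2 carries H2-O3 with a bond order of 0.55 beside O2-H2 with a bond order of 0.28.

On O3 the calculation gives H2-O3 of length 0.98 Å at the product end of the path. Then comes H2-O3 measuring 1.13 Å at the saddle point, and the forecast of 1.08 Å for H2-O3 was 0.05 Å too short. On O2 the computed structures have O2-H2 measuring 1.00 Å at the path's reactant end. Beside it stands O2-H2 measuring 1.32 Å in the transition structure, and the guess of 1.42 Å for O2-H2 proved 0.10 Å too long. Zero-point energy is missing from the electronic energies, and a hydrogen moves in this step. Not drawn is a hydrogen bond at all three points, from a hydroxyl hydrogen that stays on its atom to O3. At the end of this path the pyridine has left the carbon; a shallow tetrahedral adduct on the way is not ruled out at the reference level.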